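In `CC(C)(c1cc(F)cc(F)c1)[C:3]#[CH:4].C[S:2][OH:5]>>CC(C)(c1cc(F)cc(F)c1)/[CH:3]=[CH:4]/[S@@:2](C)=[O:5]` the bonds to make are C3-H5 and C4-S2, and the bond to break is O5-H5. As drawn, from left to right, this step is a syn addition of a sulfenic acid to an alkyne over five centres, giving the vinyl sulfoxide.

Now the molecules, for later me. The alkyne is `[CH:4]#[C:3]C(C)(C)c1cc(F)cc(F)c1`, and both of its triple-bonded carbons react. C4 is the terminal carbon and carries one hydrogen. C3 is the inner carbon, bonded to a quaternary carbon that bears two methyl groups and a phenyl ring. That ring carries two fluorines, meta to each other and each meta to the ring carbon on the quaternary centre. The other molecule is the sulfenic acid `C[S:2][OH:5]`, where S2 bears a methyl group and a single bond to O5, and O5 bears H5. Both reactants are drawn neutral. One thing to keep straight: O5 sits directly on S2, so the atom that takes on the new bond to C4 is the neighbour of the atom that gives up H5. H5 is the only hydrogen of the acid on a reacting atom; the other three are on the methyl group.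

New in the product `C[S@@:2](=[O:5])/[CH:4]=[CH:3]/C(C)(C)c1cc(F)cc(F)c1`: C3 bears the former H5, C4 bears S2, and C3-C4 is drawn as a double bond where the alkyne had a triple bond, with the sulfur and the quaternary carbon trans across it. The sulfur-oxygen bond is drawn double, and S2 is a stereocentre drawn in one configuration.

Measured from the separated molecules, the two barriers share one level, B3LYP-D3(BJ)/def2-SVP, which also gave geometries and harmonic frequencies; each gas counts as ideal, 1 atm, 298.15 K; in this class two molecules meet at the saddle point. Three terms lead from the electronic barrier to the free energy of activation: zero-point energy, thermal enthalpy, and minus the temperature times the entropy, each as a change. For this step the calculation gives 8.8 kcal/mol in electronic energy and 19.5 kcal/mol in free energy: its correction is +10.7 kcal/mol. At the saddle point the two partners travel and tumble as one body; the free motion that is lost shows in the entropy term, +12.6 kcal/mol by itself. Among 338 steps of this class the correction runs from +9.4 kcal/mol to +12.2 kcal/mol in four cases of five, with +10.7 kcal/mol as its median; the step told here lies inside that range. With 10.7 kcal/mol added, the electronic barrier met the barrier in free energy within 1.5 kcal/mol in at least four of five counted steps; the same serves for a further step of the class. Checked on this step itself: 19.5 kcal/mol from the rule, 19.5 kcal/mol from the calculation, a distance of 0.0 kcal/mol, inside the margin.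

How often such an estimate holds was counted on some computed cases of the class; for further cases it may hold less often.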